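The opening thought comes straight from the drawing: `C[B:4](C)[C@@H:8]1[CH:1]=[CH:6][C:9](c2c(F)c(F)c(F)c(F)c2F)=[CH:3]1>>C[B:4](C)[C@H:1]1[CH:8]=[CH:3][C:9](c2c(F)c(F)c(F)c(F)c2F)=[CH:6]1`. The dimethylboryl group stands on C8 on the left and on C1 on the right, and C8 and C1 are direct neighbours. The drawn ring holds five carbon atoms, and one of them carries a pentafluorophenyl group. That group stands on C9. B4-C8 breaks and B4-C1 forms, while C1-C6 and C9-C3 drop to single bonds and C8-C3 and C6-C9 rise to double bonds. As drawn, from left to right, this step is a [1,5]-sigmatropic shift of a boryl group around a cyclopentadiene ring. The two sides of this step are mirror images of one molecule, which a drawing without stereo marks does not show: the step is degenerate.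

The forecaster pictured the boron bridging C8 and C1 at the transition state. It reasoned that the empty p orbital on boron should interact with the ring while the departing bond was still partly intact. The forecaster expected two partial boron-carbon bonds and a delocalised ring at that point. The forecaster judged that boron should migrate much more easily than hydrogen or an alkyl group would. The forecaster reasoned that the pentafluorophenyl group on C9 would act only weakly from its place off both migrating termini. The forecaster thought that this group would lower the barrier slightly by stabilising negative charge spread over the ring. The forecaster concluded with one firm figure for the barrier. The forecaster judged the step close to thermoneutral and concluded that the bridging should be close to symmetric. It inferred that both partial bonds should be stretched by a similar amount, with the forming bond marginally longer than the breaking one. It concluded that the transition state should be central.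

The optimised reactant carries B4-C8 at 1.62 Å at the reactant end of the path, and the saddle point of the calculation has B4-C8 at 1.80 Å at the transition state. The forecast of 1.86 Å for B4-C8 came out 0.06 Å too long, which counts as a hit. On the other side of the shift, the optimised minimum has B4-C1 at 1.62 Å at the product end of the path, and the saddle point has B4-C1 at 1.80 Å at the transition state. The forecast of 1.90 Å for B4-C1 came out 0.10 Å too long, which counts as a hit. B4-C1 at the transition state, 1.80 Å, and B4-C8, 1.80 Å, are about the same.

As for how far the bonds have come, by bond order is meant the Wiberg bond order in the IAO basis, by charge the IAO charge, at B3LYP-D3(BJ)/def2-SVP. The saddle point binds the boron through B4-C1 with a bond order of 0.51 at the transition state and B4-C8 with a bond order of 0.52. Around the ring, the same structure has C8-C3 with a bond order of 1.30 and C6-C9 with a bond order of 1.38. Next come C1-C6 with a bond order of 1.31 and C9-C3 with a bond order of 1.39. On the migrating boron, the reactant has a charge of 0.35 e on B4 at the reactant end of the path, and the saddle point has a charge of 0.29 e on B4 at the transition state. At the carbon that starts with the boron, the reactant has a charge of -0.23 e on C8 at the reactant end of the path, and the saddle point has a charge of -0.19 e on C8 at the transition state. At its neighbour, the reactant has a charge of -0.14 e on C1 at the reactant end of the path, and the saddle point has a charge of -0.19 e on C1 at the transition state. B4-C1 has made 54% of its change in bond order, and B4-C8 has made 47% of its change in bond order. The two forming and breaking bonds have made 50% of their change in bond order on average, and the calculation adds a synchronicity of 0.93 at the transition state. The blind forecast that the transition state would be central holds: the transition state is central.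

For the height of the path, unless something else is named, an energy here is an electronic energy at B3LYP-D3(BJ)/def2-TZVP on geometries from B3LYP-D3(BJ)/def2-SVP in the gas phase, and a barrier is counted from the minimum at the reactant end of the path. Between the two ends, the calculation gives a reaction energy of 0.0 kcal/mol in electronic energy between the minima at the two ends of the path at B3LYP-D3(BJ)/def2-TZVP//B3LYP-D3(BJ)/def2-SVP in the gas phase. Going from the gas phase to the SMD (solvation model based on density) continuum model of acetonitrile at B3LYP-D3(BJ)/def2-SVP, in electronic energy, moves the barrier, counted from the reactant at its lowest located minimum, by 0.2 kcal/mol, which counts as about the same. Going from the gas phase to the SMD (solvation model based on density) continuum model of toluene at B3LYP-D3(BJ)/def2-SVP, in electronic energy, moves the barrier, counted from the reactant at its lowest located minimum, by 0.0 kcal/mol, which counts as about the same. On the geometries optimised at B3LYP-D3(BJ)/def2-SVP, the saddle point's and those of the minima on both sides, the barrier in electronic energy above the minimum at the reactant end of the path in the gas phase comes to 3.9 kcal/mol at B3LYP-D3(BJ)/def2-SVP, 1.2 kcal/mol at PBE0-D3(BJ)/def2-SVP, 2.0 kcal/mol at PBE0-D3(BJ)/def2-TZVP, 4.3 kcal/mol at ωB97X-D/def2-TZVP and 5.0 kcal/mol at B3LYP-D3(BJ)/def2-TZVP. The blind forecast of 13.0 kcal/mol for the barrier in electronic energy above the minimum at the reactant end of the path at B3LYP-D3(BJ)/def2-TZVP//B3LYP-D3(BJ)/def2-SVP in the gas phase came out 8.0 kcal/mol too high.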